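Which bonds does the step `[N-:5]=[N+:3]=[O:6].CC(C)OC[C:2]#[CH:7]>>CC(C)OC[c:2]1[n:5][n:3][o:6][cH:7]1` make and break, and where does it stand in its class? As drawn, from left to right, this step is a 1,3-dipolar cycloaddition of nitrous oxide to an alkyne. Two bonds form, O6-C7 and N5-C2, and the drawing marks none as broken outright. The left side holds two molecules. Nitrous oxide is an open chain of three atoms with N3 in the middle, N5 at one end and O6 at the other; N5 carries the formal negative charge and N3 the formal positive one. The second molecule is an ether with a triple bond, C7-C2, at the end of its carbon chain. C7 carries one hydrogen and C2 carries a methylene group, which is joined to the ether oxygen, and that oxygen bears an isopropyl group. O6-C7 joins the oxygen end of the chain to the alkyne carbon with the hydrogen, and N5-C2 joins the nitrogen end to the alkyne carbon with the methylene group. The right side holds one molecule, with a ring of five atoms: C2, N5, N3, O6 and C7. O6-N3 and N3-N5, each drawn double in nitrous oxide, and C7-C2, drawn triple in the ether, are ring bonds here, and the formal charges are gone. Both levels are run on one set of geometries, from B3LYP-D3(BJ)/def2-SVP; all energies are electronic energies in the gas phase; reaction energies are differences between the separate, relaxed molecules of the two sides. This step's reaction energy reads -42.6 kcal/mol at B3LYP/def2-SVP and -45.8 kcal/mol at B3LYP-D3(BJ)/def2-SVP, a shift of -3.2 kcal/mol. Over 119 counted steps of this class, shifts run from -6.0 kcal/mol to -3.9 kcal/mol in eight cases of ten, with a median of -4.3 kcal/mol; among those counted, this step lies over that span. Given a further step of the class, its reaction energy at B3LYP/def2-SVP less 4.3 kcal/mol stands for the one at B3LYP-D3(BJ)/def2-SVP, usually to within 1.7 kcal/mol, as far as that span reaches from the median; what the margin covers is the shift's spread among the counted steps, not the error of either level. For this step the rule yields -42.6 kcal/mol less 4.3 kcal/mol, that is -46.9 kcal/mol; at B3LYP-D3(BJ)/def2-SVP the calculation gives -45.8 kcal/mol; the difference, 1.1 kcal/mol, is inside the margin; taken over unchanged, the value at B3LYP/def2-SVP would lie 3.2 kcal/mol from the one at B3LYP-D3(BJ)/def2-SVP; since the margin is the span's longer side, a step beyond the end nearer the median can still lie inside it.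

How often such an estimate holds was counted on some computed cases of the class; for further cases it may hold less often.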